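`CCC(=O)/[C:7]([CH3:6])=[CH:4]/[C:1](C)=[O:3]`

What does it take to make H6-O3 and break H6-C6 in `CCC(=O)/[C:7]([CH3:6])=[CH:4]/[C:1](C)=[O:3]>>CCC(=O)[C:7](=[CH2:6])/[CH:4]=[C:1](/C)[OH:3]`? As drawn, from left to right, this step is a [1,5] sigmatropic shift of hydrogen from a methyl group, cis to the carbonyl group, to the oxygen of an enone or enal, giving a dienol. Start on the left of the arrow with `CCC(=O)/[C:7]([CH3:6])=[CH:4]/[C:1](C)=[O:3]`, an open-chain molecule in which C7 and C4 are joined by a carbon-carbon double bond and each of these two carbons bears a ketone carbonyl group. On the right of the arrow stands `[CH2:6]=[C:7](/[CH:4]=[C:1](/C)[OH:3])C(=O)CC`, also open-chain: a dienol with a single ketone group. Where does H6 begin? On C6, the methyl carbon attached to C7. Where does it finish? On O3, the carbonyl oxygen bonded to C1. Now walk along the chain from C6 to O3, and you can read off each drawn change. C6-C7 rises to a double bond, so C6 becomes a methylene end. C7-C4 drops to a single bond. C4-C1 rises to a double bond. C1-O3 drops to a single bond, so O3 becomes the oxygen of a hydroxyl group on C1. What else sits at the reacting atoms? C7 carries a propanoyl group, C4 carries one hydrogen, and C1 carries a methyl group. For both reaction energies the reactant side's energy is taken off the product side's: a difference between the reactant and the product, each at its lowest located minimum; the class is one in which one molecule becomes another; geometries, harmonic frequencies and energies are all computed at B3LYP-D3(BJ)/def2-SVP in the gas phase; each species counts as an ideal gas at 1 atm, 298.15 K. A correction of +2.4 kcal/mol leads from this step's reaction energy of 3.4 kcal/mol in electronic energy to 5.8 kcal/mol in free energy. The entropy term alone comes to +1.7 kcal/mol: as many molecules leave as entered, and what changes is mostly vibration; beside the entropy term stands +0.7 kcal/mol of zero-point energy and thermal enthalpy. Class aside, over 14,077 computed steps in which one molecule becomes another, none larger than 26 non-hydrogen atoms, the median of the corrections is 0.0 kcal/mol and four in five fall between -1.7 kcal/mol and +2.8 kcal/mol; for any such step of a class not counted here the electronic reaction energy stands as the estimate; margin 2.8 kcal/mol. Set apart as this class, 153 counted steps show a median correction of +1.3 kcal/mol, with +0.9 kcal/mol to +1.9 kcal/mol for four in five; this step lies over that range. The class's rule gives a further step's reaction energy in free energy as its electronic reaction energy plus 1.3 kcal/mol, give or take 0.6 kcal/mol, that range's farthest reach from its median; such a margin covers the correction alone and says nothing of how accurate either reaction energy is. Here the rule by the count of molecules leaves 3.4 kcal/mol as it stands, and the calculation gives 5.8 kcal/mol: a gap of 2.4 kcal/mol, inside that rule's margin of 2.8 kcal/mol. The class's rule on this step: 3.4 kcal/mol plus 1.3 kcal/mol gives 4.7 kcal/mol, 1.1 kcal/mol from the computed 5.8 kcal/mol, outside the class's margin of 0.6 kcal/mol; on this step the class's rule is the closer of the two.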